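In `COC(=O)[C:2](=[CH2:4])[CH2:5][O:1][C:6](SC)=[S:7]>>COC(=O)[C:2]([CH2:4][S:7][C:6](SC)=[O:1])=[CH2:5]`, S7-C4 forms. O1-C5 breaks in the same step. The step drawn here, read from left to right, is a [3,3] rearrangement of an O-allylic thiono compound to the S-allylic thiolo compound, drawn as one step. On the left stands `[CH2:4]=[C:2]([CH2:5][O:1][C:6](=[S:7])SC)C(=O)OC`, a molecule built around the alkene carbon C2. This carbon carries a methyl ester group, a terminal methylene C4 joined to it by a double bond, and a methylene C5 joined to it by a single bond. C5 is bonded to O1, and O1 links it to C6, the carbon of a thiocarbonyl group. C6 is double-bonded to S7 and also carries a methylthio group. On the right stands `[CH2:5]=[C:2]([CH2:4][S:7][C:6](=[O:1])SC)C(=O)OC`, in which the methylene C4 is bonded to S7 and S7 joins it to C6. C6-O1 rises to a double bond, which gives a carbonyl group at C6, and S7-C6 drops to a single bond. In the product, C6 has two sulfur neighbours, each held by a single bond. On the carbon side, C5-C2 rises to a double bond, with C5 as the terminal methylene of the new alkene, and C2-C4 drops to a single bond. The two levels differ in how the energy is computed, not in the structures: the geometries are those of B3LYP-D3(BJ)/def2-SVP; reaction energies are differences between the reactant and the product, each at its lowest located minimum; the energies are electronic, in the gas phase. This step's reaction energy reads -15.2 kcal/mol at B3LYP-D3(BJ)/def2-SVP and -17.0 kcal/mol at ωB97M-V/def2-TZVP, a shift of -1.8 kcal/mol. Over 344 counted steps of this class, the median shift is -1.3 kcal/mol, with eight of ten between -1.9 kcal/mol and -0.8 kcal/mol; this step, one of those counted, lies inside that span. For a further step of this class, the reaction energy at ωB97M-V/def2-TZVP is estimated as the one at B3LYP-D3(BJ)/def2-SVP less 1.3 kcal/mol, with a margin of 0.6 kcal/mol, that span's farthest reach from its median; such a margin covers the move from one level to the other and says nothing of the error left at the second. On this step: -15.2 kcal/mol less 1.3 kcal/mol gives -16.5 kcal/mol; the calculation at ωB97M-V/def2-TZVP has -17.0 kcal/mol, 0.5 kcal/mol away, inside the margin.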